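Note to self, start from the drawing. On the alkyne `CC(C)[C:2]#[CH:9]`, C2 carries the isopropyl group and C9 carries a hydrogen. On the diazo partner `[CH2:1]=[N+:5]=[N-:6]`, C1 is a methylene end bonded to N5, and N6 is the terminal nitrogen. The whole step as drawn: `[CH2:1]=[N+:5]=[N-:6].CC(C)[C:2]#[CH:9]>>CC(C)[C:2]1=[CH:9][N:6]=[N:5][CH2:1]1`. Two bonds form, C1-C2 and N6-C9, so a ring closes, and the drawn product is a five-membered ring of C1, C2, C9, N6 and N5. C1-N5 drops to a single bond, and C2-C9 is drawn as a double bond in the product. As drawn, from left to right, this step is a 1,3-dipolar cycloaddition of a diazo compound to an alkyne. At the saddle point the reacting atoms form a ring of five atoms.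

The saddle point and the minima on both sides were optimised at B3LYP-D3(BJ)/def2-SVP in gas phase. Every other level here is a single point on those structures. So, what I want to pin down: how high is the saddle point above the separated molecules at the geometry's own level? What does each other level do to that number, and in which direction? And what becomes of the reaction energy?

For these notes, unless the sentence names something else, read every energy as electronic energy at B3LYP-D3(BJ)/def2-SVP in the gas phase and every barrier as measured from the separated molecules.

Shifts before values. Two levels keep the functional of the geometry's level and change the basis set. Going from B3LYP-D3(BJ)/def2-SVP to B3LYP-D3(BJ)/6-31G(d)//B3LYP-D3(BJ)/def2-SVP, in electronic energy in the gas phase, lowers the barrier, counted from the separated molecules, by 1.7 kcal/mol. Going from B3LYP-D3(BJ)/def2-SVP to B3LYP-D3(BJ)/def2-TZVP//B3LYP-D3(BJ)/def2-SVP, in electronic energy in the gas phase, raises the barrier, counted from the separated molecules, by 2.2 kcal/mol.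

Next come three other functionals, each with its own basis set. Going from B3LYP-D3(BJ)/def2-SVP to M06-2X/6-31G(d)//B3LYP-D3(BJ)/def2-SVP, in electronic energy in the gas phase, raises the barrier, counted from the separated molecules, by 1.3 kcal/mol. Going from B3LYP-D3(BJ)/def2-SVP to PBE0-D3(BJ)/def2-TZVP//B3LYP-D3(BJ)/def2-SVP, in electronic energy in the gas phase, moves the barrier, counted from the separated molecules, by 0.8 kcal/mol: the two values count as about the same. Going from B3LYP-D3(BJ)/def2-SVP to ωB97X-D/6-311+G(d,p)//B3LYP-D3(BJ)/def2-SVP, in electronic energy in the gas phase, raises the barrier, counted from the separated molecules, by 3.7 kcal/mol.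

On the barriers themselves, in the same order of levels, keeping the structures of the saddle point and of the minima on both sides as B3LYP-D3(BJ)/def2-SVP gave them, the barrier in electronic energy above the separated molecules in the gas phase is 14.9 kcal/mol at B3LYP-D3(BJ)/def2-SVP, 13.2 kcal/mol at B3LYP-D3(BJ)/6-31G(d), 17.1 kcal/mol at B3LYP-D3(BJ)/def2-TZVP, 16.2 kcal/mol at M06-2X/6-31G(d), 15.7 kcal/mol at PBE0-D3(BJ)/def2-TZVP and 18.6 kcal/mol at ωB97X-D/6-311+G(d,p).

Now the reaction energies, from the two drawn reactants to the ring product, again in that order. The step starts the list with a reaction energy that comes to -54.2 kcal/mol between the separate, relaxed molecules of the two sides, in electronic energy at B3LYP-D3(BJ)/def2-SVP in the gas phase. With the basis set changed, the step has a reaction energy that comes to -58.8 kcal/mol between the separate, relaxed molecules of the two sides, in electronic energy at B3LYP-D3(BJ)/6-31G(d)//B3LYP-D3(BJ)/def2-SVP in the gas phase. The other change of basis set brings a reaction energy that comes to -49.2 kcal/mol between the separate, relaxed molecules of the two sides, in electronic energy at B3LYP-D3(BJ)/def2-TZVP//B3LYP-D3(BJ)/def2-SVP in the gas phase. Among the other functionals, the opening entry is a reaction energy that comes to -60.1 kcal/mol between the separate, relaxed molecules of the two sides, in electronic energy at M06-2X/6-31G(d)//B3LYP-D3(BJ)/def2-SVP in the gas phase. The second entry is a reaction energy that comes to -59.9 kcal/mol between the separate, relaxed molecules of the two sides, in electronic energy at PBE0-D3(BJ)/def2-TZVP//B3LYP-D3(BJ)/def2-SVP in the gas phase. The list closes with a reaction energy that comes to -57.1 kcal/mol between the separate, relaxed molecules of the two sides, in electronic energy at ωB97X-D/6-311+G(d,p)//B3LYP-D3(BJ)/def2-SVP in the gas phase.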